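Notes for later, on a pair of ketene reactions.

The fluoro member: `O=[C:8]=[CH:2]F.CC(C)(C)OC[CH:4]=[O:5]>>CC(C)(C)OC[C@H:4]1[C@H:2](F)[C:8](=O)[O:5]1`

The methylthio member: `CS[CH:2]=[C:8]=O.CC(C)(C)OC[CH:4]=[O:5]>>CS[C@H:2]1[C:8](=O)[O:5][C@@H:4]1COC(C)(C)C`

Taken from left to right as drawn, the one reaction is a [2+2] cycloaddition of a ketene with a carbonyl compound to a beta-lactone and so is the other.

Both members take the same aldehyde, `CC(C)(C)OC[CH:4]=[O:5]`, with C4 as its carbonyl carbon, O5 as its carbonyl oxygen and a tert-butoxy group on the carbon next to C4. The other molecule on each left-hand side is a ketene, where C8 carries the ketene oxygen and C2 is the carbon at the other end of the double bond, holding one hydrogen. Each right-hand side is one molecule, a beta-lactone with a four-membered ring. That ring runs C2, C8, O5, C4 and back to C2. The new bonds are the same in both members: C2-C4 forms and C8-O5 forms. C2-C8 drops to a single bond, and C4-O5 drops to a single bond. The one changed group sits on C2: a fluorine atom in the fluoro member, `O=[C:8]=[CH:2]F`, and a methylthio group, bound through sulfur, in the methylthio member, `CS[CH:2]=[C:8]=O`. On the left-hand side, C2 carries that group, its hydrogen and the double bond to C8. On the right-hand side, C2 is a ring carbon bonded to C4 and C8, still carrying the group and the hydrogen. On either side, the group stands directly on an atom whose bonds change.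

The four numbers rest on the structures optimised at B3LYP-D3(BJ)/def2-SVP; lower means more negative or less positive, and a lower member is named only where the two differ by more than 1.0 kcal/mol; the four reaction energies are electronic energies, computed for the gas phase; right-hand side less left-hand side, taken between the separate, relaxed molecules of the two sides: that is either member's reaction energy.

The fluoro member has a reaction energy of -47.6 kcal/mol at B3LYP-D3(BJ)/def2-SVP, the methylthio member one of -32.9 kcal/mol: the fluoro member is lower in reaction energy by 14.7 kcal/mol.

The reaction energies at ωB97M-V/def2-TZVP are -48.0 kcal/mol (the fluoro member) and -33.5 kcal/mol (the methylthio member); the fluoro member's reaction energy is the lower of the two, by 14.5 kcal/mol.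

On paper, the methylthio member's reaction forwards and the fluoro member's backwards add up to an exchange, whose energy is the methylthio member's reaction energy less the fluoro member's.

The shifts from B3LYP-D3(BJ)/def2-SVP to ωB97M-V/def2-TZVP are -0.4 kcal/mol (the fluoro member) and -0.6 kcal/mol (the methylthio member): the difference goes from +14.7 kcal/mol to +14.5 kcal/mol, a change of 0.2 kcal/mol.

In this class, where 461 pairs of 357 reactions are counted, by size, reaction energies shift by 0.8 kcal/mol in the median and differences change by 0.4 kcal/mol; eight in ten differences change by no more than 0.9 kcal/mol; ranking is possible at B3LYP-D3(BJ)/def2-SVP for 393 pairs: at ωB97M-V/def2-TZVP the ranking comes out the same in 382, opposite in none, too close to call in 11; this pair is part of that count.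

On a further pair from this class, take the difference at ωB97M-V/def2-TZVP to be its value at B3LYP-D3(BJ)/def2-SVP: within 0.9 kcal/mol of that value eight times out of ten; the lower member stays the lower in 382 of 393 pairs that can be ranked; the 0.4 kcal/mol of a difference compares with 0.8 kcal/mol for a reaction energy on its own: at least double; what is measured is the change of level, not the error of either level.

Held against that rule, this pair's difference changes by 0.2 kcal/mol, within the rule's 0.9 kcal/mol; the ranking is the same both times: the fluoro member lies lower at B3LYP-D3(BJ)/def2-SVP and at ωB97M-V/def2-TZVP.

How often such an estimate holds was counted on some computed cases of the class; for further cases it may hold less often.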